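Which bonds have to be broken and made in `O=[C:9]1[CH2:8][CH:5]=[C:6](F)[CH2:2][O:3]1>>O=[C:9]=[O:3].F[C:6]([CH:5]=[CH2:8])=[CH2:2]`, and what is each molecule on the two sides?

The step drawn here, read from left to right, is a retro-hetero-Diels-Alder loss of carbon dioxide from a 3,6-dihydro-2-pyranone to a diene.

Two bonds have to be broken: C8-C9 and C2-O3. No two atoms that stand apart in the reactant become bonded, so what is new on the product side lies between atoms already joined. C8-C5 rises to a double bond, C6-C2 rises to a double bond and O3-C9 rises to a double bond, while C5-C6 drops to a single bond. The reactant `O=[C:9]1[CH2:8][CH:5]=[C:6](F)[CH2:2][O:3]1` is one molecule, a six-membered ring of five carbons and one oxygen, O3, with a carbonyl group at C9. The product side holds two molecules. `O=[C:9]=[O:3]` is carbon dioxide, in which C9 carries O3 as its second oxygen. `[CH2:8]=[CH:5][C:6](=[CH2:2])F` is an open chain of four carbons in the order C2, C6, C5, C8, with a double bond at each end. At the reacting atoms, C6 bears fluorine, C5 one hydrogen, and C2 and C8 two hydrogens each.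

A single level serves throughout, B3LYP-D3(BJ)/def2-SVP in the gas phase, for geometries and harmonic frequencies too; the class is one in which one molecule becomes two; the two reaction energies told here are taken between the separate, relaxed molecules of the two sides, as the product side's energy less the reactant side's; each species counts as an ideal gas at 1 atm, 298.15 K.

A correction of -13.7 kcal/mol leads from this step's reaction energy of -1.4 kcal/mol in electronic energy to -15.1 kcal/mol in free energy.

By itself the entropy term is -11.1 kcal/mol: each of the two products has translation and rotation of its own, where the one reactant had a single share; beside the entropy term stands -2.6 kcal/mol of zero-point energy and thermal enthalpy.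

Over 8,144 computed steps of every class in which one molecule becomes two (up to 24 non-hydrogen atoms), the corrections centre on a median of -15.1 kcal/mol, with four in five between -17.1 kcal/mol and -13.3 kcal/mol; a step of an unknown class can go by this: take 15.1 kcal/mol off its electronic reaction energy, give or take 2.0 kcal/mol. That margin comes from the steps counted, most of which lose a small molecule, and does not hold for every class: many steps that split a molecule take off about 18 kcal/mol.

In this class by itself 492 steps are counted: a median correction of -14.5 kcal/mol, with four in five from -15.2 kcal/mol to -13.7 kcal/mol; the step told here stands at the upper end of that range.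

For a further step of the class: take 14.5 kcal/mol off its electronic reaction energy to obtain the one in free energy; margin 0.8 kcal/mol (how far that range reaches from its median); neither margin says how accurate a reaction energy is at this level: each measures the spread of the correction.

Worked on this step, the rule by the count of molecules gives -16.5 kcal/mol; computed: -15.1 kcal/mol; 1.4 kcal/mol apart, inside the count's margin of 2.0 kcal/mol.

The class's rule, worked likewise: -1.4 kcal/mol less 14.5 kcal/mol gives -15.9 kcal/mol, 0.8 kcal/mol from the computed -15.1 kcal/mol, inside the class's margin of 0.8 kcal/mol; here the class's rule comes nearer.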